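A: The forecaster reasoned from the drawing alone, and it thought at once of a bridged ring system that would fall apart in a single motion.

B: Which drawing?

A: This one: `NC(=O)[C@@H]1C[C@@H:9]2[CH:4]=[CH:1][C@H:6]1[N:2]=[N:5]2>>NC(=O)[C@@H]1C[CH:9]=[CH:4][CH:1]=[CH:6]1.[N:5]#[N:2]`.

B: Name the step before we go on.

A: As drawn, from left to right, this step is a retro-Diels-Alder loss of dinitrogen from the bridged adduct of an azine and an alkene or allene.

B: Read me the atoms. What is bonded to what?

A: The six-membered carbon ring runs through C9, C4, C1 and C6, then the carbon that carries the carboxamide group, then a methylene carbon back to C9. N5 is bonded to C9, N2 is bonded to C6, and the two nitrogens share a double bond and bridge the ring. C9-N5 and N2-C6 are the two bonds that break. On the right stand dinitrogen and a cyclohexadiene ring that still carries the carboxamide group.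

B: What did the forecaster make of that?

A: The forecaster reasoned that both carbon-nitrogen bonds would stretch in the same motion, with the electrons flowing round a cyclic array. It argued that the double bond in the two-carbon bridge should make the loss a cycloreversion, which would cost less than the saturated analogue would need.

B: And the position of the saddle point?

A: The forecaster judged that the driving force would be very large. A fragmentation of that kind should have an early transition state that would resemble the reactant.

B: And the two bonds at that point?

A: The forecaster expected both to be stretched only moderately. It reasoned that the carboxamide group would slightly favour developing character at C6, and that N2-C6 should end up a little longer than C9-N5.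

B: Now the calculation. Begin with the geometry of the reactant.

A: The optimised reactant has a C9-N5 distance of 1.52 Å at the reactant end of the path and an N2-C6 distance of 1.52 Å.

B: And at the saddle point, taking C9-N5 on its own?

A: The optimised structure there has a C9-N5 distance of 1.81 Å at the transition state. The forecast of 2.05 Å for C9-N5 was 0.24 Å too long.

B: Now N2-C6.

A: The same structure carries an N2-C6 distance of 1.83 Å. The forecast of 2.12 Å for N2-C6 was 0.29 Å too long.

B: What scale do you use for the bonding at that point?

A: By bond order is meant the Wiberg bond order in the IAO basis, by charge the IAO charge, at B3LYP-D3(BJ)/def2-SVP.

B: How far have the two breaking bonds come, then?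

A: The saddle point carries a C9-N5 bond order of 0.60 at the transition state and an N2-C6 bond order of 0.59. C9-N5 stands at 35% of its change in bond order, and N2-C6 stands at 37% of its change in bond order. On average the two breaking bonds stand at 36% of their change in bond order. The blind forecast that the transition state would be early holds: this is an early transition state.

B: What about the bonds that stay between the same atoms?

A: Between the nitrogens the calculation has an N5-N2 bond order of 2.31 at the transition state. Around the carbon ring stand a C9-C4 bond order of 1.24, a C6-C1 bond order of 1.25 and a C1-C4 bond order of 1.60.

B: Is there any stop along the way, and does one bond run ahead?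

A: The path has a single stage, and along the path N2-C6 and C9-N5 change together. The computed structure has a synchronicity of 0.98 at the transition state.

B: That leaves the energies. On what footing?

A: Unless something else is named, barriers are counted from the reactant at its lowest located minimum and given in electronic energy, in the gas phase, at PBE0-D3(BJ)/def2-TZVP//B3LYP-D3(BJ)/def2-SVP.

B: What does the whole step release?

A: For the whole step the calculation finds a -31.8 kcal/mol reaction energy at PBE0-D3(BJ)/def2-TZVP//B3LYP-D3(BJ)/def2-SVP in the gas phase, in electronic energy, between the separate, relaxed molecules of the two sides.

B: And how high is the climb?

A: The computed climb is a barrier of 9.3 kcal/mol at PBE0-D3(BJ)/def2-TZVP//B3LYP-D3(BJ)/def2-SVP in the gas phase, in electronic energy, above the reactant at its lowest located minimum. The blind forecast of 18.0 kcal/mol for the barrier in electronic energy above the reactant at its lowest located minimum at PBE0-D3(BJ)/def2-TZVP//B3LYP-D3(BJ)/def2-SVP in the gas phase was 8.7 kcal/mol too high. This step's reaction energy is better taken from ωB97M-V/def2-TZVP, which on the same geometries gives -38.9 kcal/mol.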